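How far along its path does the saddle point of this step lie, and where does it stand among the steps of its class?

At the reactant end of the path, before any bond has started to change, the two partners are `CC(C)/[CH:4]=[S+:1]/[O-:2]` and `Fc1c(F)c(F)c([C:3]#[CH:8])c(F)c1F`, and the path ends at `CC(C)[C@H:4]1[S:1][O:2][CH:8]=[C:3]1c1c(F)c(F)c(F)c(F)c1F`. The step drawn here, read from left to right, is a 1,3-dipolar cycloaddition of a sulfine (a thiocarbonyl oxide) to an alkyne.

The answer starts with what each partner brings. In the sulfine, C4 carries one hydrogen and an isopropyl group, and a double bond joins it to S1. S1 in turn carries O2. The drawing puts a formal positive charge on S1 and a formal negative charge on O2, so the chain of C4, S1 and O2 is the three-atom component of the step.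

In the alkyne, a triple bond joins C3 and C8. C3 carries a pentafluorophenyl ring directly, and each of the five ring carbons that are free of the alkyne bears a fluorine, including the two that flank the point of attachment. C8 is the terminal carbon and carries one hydrogen. The two ends of the three-atom chain therefore meet two alkyne carbons that differ: C3 bears the aryl ring, and C8 bears a hydrogen.

Two bonds form in this step. C4-C3 is a new bond that joins the isopropyl-bearing carbon of the sulfine to the aryl-bearing carbon of the alkyne. O2-C8 is a new bond that joins the oxygen to the terminal carbon. C4-S1 drops to a single bond, and C3-C8 drops to a double bond. The drawn product has no formal charges, and a single line joins S1 to O2, as it does in the sulfine.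

The product is a five-membered ring that runs through C4, S1, O2, C8 and C3. In it, C4 is a stereocentre bearing the hydrogen, the isopropyl group, S1 and C3. C3 keeps the pentafluorophenyl ring, and C8 keeps its hydrogen and now bears O2. The isopropyl group and the aryl ring thus stand on neighbouring ring atoms.

At the saddle point, the reacting atoms C4, S1, O2, C8 and C3 form a ring of five atoms.

Energies are electronic, at B3LYP-D3(BJ)/def2-SVP in the gas phase, counted from the complex of the two partners; how far a bond has come means the share made of its change in Wiberg bond order between the path's two ends. This step's barrier is 16.9 kcal/mol and its reaction energy -59.2 kcal/mol. The saddle point in numbers: C4-C3 2.41 Å (bond order 0.26) and O2-C8 1.93 Å (bond order 0.41). At the saddle point the two forming bonds have come 31% of their way on the mean; its class, 405 steps computed alike, has a median of 30%, with eight of ten from 28% to 31%: this step lies at the upper edge of that span, within a point of its end. Up to a reaction energy of -57.5 kcal/mol, their median, these steps make up the more downhill half, with saddle points at a median of 29%; the other half at 30%: within a point of each other: in this class the two halves do not part; this step is of the more downhill half. Three classes, computed alike and ordered by their median reaction energies, each with that median and, behind it, the median of how far the bonds have come at its saddle points: this step's class, 405 steps: -57.5 kcal/mol, 30%; a transfer of two hydrogens from an amine borane to an imine, 36 steps: -19.1 kcal/mol, 38%; a 1,3-dipolar cycloaddition of nitrous oxide to an alkene, 71 steps: +0.9 kcal/mol, 42%. A next step of this step's class has 2 points to allow for around the class's median: eight of ten or more of its steps keep within that. A basis as small as def2-SVP describes oxidised sulfur poorly. With the geometries unchanged, a better level, ωB97M-V/def2-TZVP, gives this step a barrier of 25.4 kcal/mol and a reaction energy of -49.2 kcal/mol. At ωB97M-V/def2-TZVP the median reaction energy for this step's class would be about -50 kcal/mol in place of -57.5 kcal/mol. At ωB97M-V/def2-TZVP the median reaction energy for the 1,3-dipolar cycloaddition of nitrous oxide to an alkene would be about -5 kcal/mol in place of +0.9 kcal/mol, so over half of the steps counted for it are downhill, not uphill.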